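A: Begin with the drawn structures: `c12cc(cc(c2C(C[C@H]([C@@H]1O)C[C@H](C)[OH:1])=O)O)OC.c1(cc[n+:2](cc1)[C:7](C)=O)N(C)C.[O-:4]C(=O)C(C)C>>[C@H]1(c2cc(cc(O)c2C(=O)C[C@H]1C[C@@H]([O:1][C:7](C)=O)C)OC)O.O=C([OH:4])C(C)C.[n:2]1ccc(cc1)N(C)C`.

B: What do you read off them?

A: On the left, O1 is the hydroxyl oxygen on the side chain of the substrate and carries H1. The acetyl carbon C7 sits on the ring nitrogen N2 of the positively charged pyridinium, and O4 carries the negative charge of the isobutyrate. On the right, O1 bears the acetyl group, O4 bears the former H1, and the pyridine is neutral. The other hydroxyl groups of the substrate are unchanged as drawn.

B: Which bonds change, then?

A: O1-C7 and H1-O4 form, while C7-N2 and O1-H1 break. What happens here is an acyl transfer from an acyl pyridinium ion to an alcohol, with a carboxylate taking the proton.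

B: What was forecast from that alone?

A: The forecaster was given the structures, the changing bonds, the method and the questions, but no number. The forecaster reasoned that C7 should be very electrophilic and that N2 should be an excellent leaving group. It expected the main costs to be partly giving up the ion-pair attraction and bending C7 out of planarity.

B: And the proton?

A: The forecaster argued that a carboxylate in the gas phase should be a strong base. It reasoned that O1 should become a good nucleophile only when substantially deprotonated. It expected H1 to stand well over toward O4.

B: What about the leaving group?

A: The forecaster reasoned that electron density pushed into the carbonyl group should stretch C7-N2. It expected the leaving group to depart largely after the carbon-oxygen bond had begun to form, and it expected a distance short of dissociation.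

B: How high is the step in the calculation?

A: Both geometries and energies were produced by the neural network potential OrbMol v2. The potential approximates ωB97M-V with def2-TZVPD. The electronic energies were corrected by a small network trained on related steps at the potential's target DFT level. The scale is gas-phase electronic energy, from the minimum at the start of the path; at the reactant end the molecules lie together as a single complex. The step has a barrier of 12.9 kcal/mol. The blind guess of 11.0 kcal/mol for the barrier turned out 1.9 kcal/mol too low. Just one starting arrangement and conformer of the partners was followed.

B: And overall?

A: The energy balance is a reaction energy of -17.0 kcal/mol between the two end minima, the products staying together as one complex.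

B: Now the geometry. Where is the new bond?

A: The bond orders are of Wiberg's kind, by GFN2-xTB. The new bond has an O1-C7 separation of 2.01 Å at the transition state and a bond order of 0.31 for O1-C7. Its computed length on the product side is O1-C7 at 1.35 Å at the path's product end.

B: Where is H1?

A: The bond it starts in has O1-H1 of length 1.00 Å at the path's reactant end. Next comes O1-H1 at 1.38 Å at the saddle point, beside H1-O4 of length 1.09 Å in the transition structure. The forecast of 1.12 Å for H1-O4 proved 0.03 Å too long. The product side shows H1-O4 measuring 0.98 Å at the path's end. The bond orders around H1 are a bond order of 0.24 for O1-H1 in the transition state and a bond order of 0.59 for H1-O4.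

B: And the bond to the leaving group?

A: Its bond order is a bond order of 0.83 for C7-N2. The lengths begin with a C7-N2 distance of 1.46 Å at the reactant end, and next comes C7-N2 at 1.52 Å at the saddle. The guess of 1.65 Å for C7-N2 ended up 0.13 Å too long. Zero-point energy is not part of the electronic energies, while a hydrogen moves in this step. The drawing leaves out a hydrogen bond from a hydroxyl hydrogen of the substrate that stays on its atom to O1, present at the start and at the saddle point. A hydrogen bond that is not drawn joins a hydroxyl hydrogen that stays on its atom to a carbonyl oxygen (one bond from C7) at the end. At the end of this path the pyridine has left the carbon; a shallow tetrahedral adduct on the way is not ruled out at the reference level.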